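Which bonds change in `CO[c:6]1[cH:2][cH:9]c(=O)o[cH:7]1.C[C:1]#[CH:4]>>CO[C:6]1=[CH:2][C@@H:9]2C(=O)O[C@H:7]1[CH:4]=[C:1]2C`, and how far along its path does the saddle point of this step lie?

Let us take the bonds one at a time. Two new bonds have to be made, C9-C1 and C7-C4, and no bond breaks outright. Four other bonds change their order: C1-C4, C9-C2, C6-C7 and C2-C6. The step drawn here, read from left to right, is a Diels-Alder reaction of a 2-pyrone with an alkyne.

Now look at the partners. The pyrone `CO[c:6]1[cH:2][cH:9]c(=O)o[cH:7]1` is a ring of six atoms, five carbons and one oxygen, with a carbonyl group on the carbon next to that oxygen. Walk round the ring from the carbonyl carbon: next comes C9, which bears a hydrogen, then C2, also with a hydrogen, then C6, which bears the methoxy group, then C7, with a hydrogen, and C7 is joined to the ring oxygen. So C9 stands beside the carbonyl carbon, C7 stands beside the ring oxygen, and the methoxy group sits on C6, the neighbour of C7. The alkyne `[CH:4]#[C:1]C` has two reacting carbons: C1 bears the methyl group and C4 bears the hydrogen. The new bonds pair the methyl-bearing C1 with C9, and the hydrogen-bearing C4 with C7.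

Next come the order changes as the drawing gives them. C1-C4 goes from a triple bond to a double bond. Inside the old ring, C9-C2 drops to a single bond, C6-C7 drops to a single bond, and C2-C6 rises to a double bond.

The product `CO[C:6]1=[CH:2][C@@H:9]2C(=O)O[C@H:7]1[CH:4]=[C:1]2C` can now be read atom by atom. C6 still bears the methoxy group and is doubly bonded to C2. C1 and C4 are joined by a double bond, with the methyl group still on C1. C9 and C7 are each bonded to four atoms, one of them a hydrogen. The carbonyl carbon and the ring oxygen now form a bridge between C9 and C7, across the closed loop of C9, C1, C4, C7, C6 and C2.

How far a bond has come means the share that it has made of its change in Wiberg bond order between the path's two ends; energies are electronic, at B3LYP-D3(BJ)/def2-SVP, in the gas phase, counted from the complex of the two partners. This step's barrier is 21.7 kcal/mol and its reaction energy -38.3 kcal/mol. The saddle point in numbers: C9-C1 2.48 Å (bond order 0.23) and C7-C4 2.08 Å (bond order 0.41). There the two forming bonds have come 32% of their way on the mean; in its class, 234 steps computed alike, the median is 33% and eight of ten lie between 31% and 35%: this step lies at the lower edge of that span, within a point of its end. These steps split at their median reaction energy, -32.0 kcal/mol: the more downhill half has its saddle points at a median of 32%, the other half at 34%: in this class the bonds have come less far at the saddle points of the more downhill steps; this step is of the more downhill half. Beside two other classes computed alike, from the most downhill on, each with its median reaction energy and the median of how far the bonds have come at its saddle points: 231 steps of the kind a diimide reduction of an alkene: -71.4 kcal/mol, 21%; this step's own class, 234 steps: -32.0 kcal/mol, 33%; 120 steps of the kind a 1,3-shift of a silyl group from nitrogen to oxygen: +4.6 kcal/mol, 51%. A next step of this step's class has 2 points to allow for around the class's median: eight of ten or more of its steps keep within that; less far the more downhill that next step is.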